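The bonds to make and break all stand in one drawing: `C=CC[N+:9](=[CH2:1])[O-:6].CO[C:4]#[CH:7]>>C=CC[N:9]1[CH2:1][C:4](OC)=[CH:7][O:6]1`. The step drawn here, read from left to right, is a 1,3-dipolar cycloaddition of a nitrone to an alkyne.

Two bonds have to be made, C1-C4 and O6-C7, and these atoms share no bond in the drawn starting materials. No bond breaks outright: every pair of atoms joined at the start is still joined in the product.

The nitrone `C=CC[N+:9](=[CH2:1])[O-:6]` has N9 at its centre. This nitrogen holds three groups: the methylene carbon C1 through a double bond, the oxygen O6 through a single bond, and an allyl group. As drawn, N9 carries a formal positive charge and O6 a formal negative charge. C1 and O6 are the two ends of the three-atom unit that reacts. The allyl double bond stands unchanged on both sides of the arrow.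

The alkyne `[CH:7]#[C:4]OC` has a triple bond between C4 and C7. C4 carries a methoxy group through its oxygen, and C7 carries one hydrogen.

The labels fix the pairing. The methylene end C1 joins C4, the carbon with the methoxy group, and the oxygen O6 joins C7, the carbon with the hydrogen. C1-N9 drops to a single bond. At the saddle point, the reacting atoms C1, C4, C7, O6 and N9 form a ring of five atoms.

The product `C=CC[N:9]1[CH2:1][C:4](OC)=[CH:7][O:6]1` is a neutral five-membered ring with a double bond between C4 and C7. N9 now bears C1, O6 and the allyl group, and C1 is a ring methylene.

B3LYP-D3(BJ)/def2-SVP, gas phase, for energies, geometries and harmonic frequencies alike; in this class two molecules meet at the saddle point, and both barriers count from the separated molecules. Zero-point energy is what a molecule's vibrations keep at absolute zero; a barrier takes in its change from starting point to saddle point. This reaction's barrier: 8.6 kcal/mol in electronic energy, 9.7 kcal/mol with zero-point energy; the correction is +1.1 kcal/mol. 203 reactions counted for the class: a median correction of +1.1 kcal/mol, four in five between +0.8 kcal/mol and +1.4 kcal/mol. What to try on a further reaction of the class: add 1.1 kcal/mol, allow a margin of 0.3 kcal/mol; at least four cases in five stayed inside that. For this reaction the sum is 9.7 kcal/mol, the computed barrier 9.7 kcal/mol: a gap of 0.0 kcal/mol, inside the margin.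

How often such an estimate holds was counted on some computed cases of the class; for further cases it may hold less often.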